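`[H]/[N:2]=[CH:8]/[O:7][CH2:4][CH:5]=[O:3]`

Question: what does replacing the hydrogen on C8 by a methyl group do to the barrier of this rearrangement, and what do the two transition states look like?

The drawn structures come first. In `[H]/[N:2]=[CH:8]/[O:7][CH2:4][CH:5]=[O:3]` the nitrogen N2 is doubly bonded to C8, C8 carries the oxygen O7, O7 is joined to the methylene carbon C4, and C4 bears the aldehyde carbon C5 with its oxygen O3. On the way to `[O:3]1[C@@H:5]([NH:2][CH:8]=[O:7])[CH2:4]1` N2-C5 forms, C4-O3 forms and closes a ring of three atoms, and O7-C4 breaks. The reacting atoms make up a ring of six atoms at the transition state. The second member, `[H]/[N:2]=[C:8](\C)[O:7][CH2:4][CH:5]=[O:3]`, has a methyl group on C8 where the other has hydrogen. C8 itself keeps all its neighbours. It sits next to N2 and next to O7, two atoms that do change partners.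

From the structures alone, the forecaster reasoned that a methyl group would push electron density toward N2 and should ease the attack on C5. It also expected the same donation to steady the positive character that would build up on C8 while O7 lets go of C4. The forecaster thought that the amide carrying methyl would be the better stabilised product, and that part of this help should be felt at the transition state. The forecaster expected any penalty from the methyl group in the cyclic arrangement to be outweighed by the electronic help.

Now the energies, with the convention stated once: unless something else is named, an energy here is an electronic energy at ωB97M-V/def2-TZVP on geometries from B3LYP-D3(BJ)/def2-SVP in the gas phase, and a barrier is counted from the minimum at the reactant end of the path. The calculation gives the effect of the change directly: the barrier in electronic energy above the minimum at the reactant end of the path at ωB97M-V/def2-TZVP//B3LYP-D3(BJ)/def2-SVP in the gas phase of the methyl member lies 1.7 kcal/mol below that of the hydrogen member. On the direction, the blind forecast that the methyl member would have the lower barrier holds: the barrier in electronic energy above the minimum at the reactant end of the path at ωB97M-V/def2-TZVP//B3LYP-D3(BJ)/def2-SVP in the gas phase for the hydrogen member, 45.4 kcal/mol, is higher than that for the methyl member, 43.7 kcal/mol. On the size, the blind forecast of 2.0 kcal/mol for the gap by which the methyl member would lie below the other, both barriers taken in electronic energy above the minimum at the reactant end of the path at ωB97M-V/def2-TZVP//B3LYP-D3(BJ)/def2-SVP in the gas phase, came out 0.3 kcal/mol too large, which counts as a hit.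

Next come the transition states, one bond at a time; by bond order is meant the Wiberg bond order in the IAO basis, at B3LYP-D3(BJ)/def2-SVP. N2 is the neighbour of C8 that attacks. For the hydrogen member the calculation finds that at the transition state of the hydrogen member, N2-C5 is further along than C4-O3, and that O7-C4 is further along than C4-O3 at the transition state of the hydrogen member. For the methyl member, N2-C5 is further along than C4-O3 at the transition state of the methyl member, and O7-C4 is further along than C4-O3 at the transition state of the methyl member. The two bonds at C4 can be set against each other by length. In the calculated geometry, O7-C4 at the transition state of the hydrogen member, 1.97 Å, is shorter than C4-O3, 2.07 Å. Likewise, O7-C4 at the transition state of the methyl member, 1.97 Å, is shorter than C4-O3, 2.06 Å. Side by side, the two members are about the same in the N2-C5 distance, the C4-O3 distance, the O7-C4 distance, the mean share of their change in bond order that the three forming and breaking bonds have made and the synchronicity, all at the transition state. As to the place on the path, the transition state is central in both members. Where the step ends is the remaining point, and the calculation finds that the reaction energy in electronic energy between the minima at the two ends of the path at ωB97M-V/def2-TZVP//B3LYP-D3(BJ)/def2-SVP in the gas phase for the hydrogen member, 4.4 kcal/mol, and that for the methyl member, 4.1 kcal/mol, are about the same.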